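The reactant side as drawn is a carboxylic acid on a quaternary carbon that also carries two methyl groups and a methylene arm; the arm ends in a carbon with a formal negative charge, double-bonded to a positively charged amino nitrogen. The labelled reaction is `C[C:4](C)(C[C-:8]=[NH2+:2])[C:1](=O)O>>C[C:4]1(C)C[C:8]1([C:1](=O)O)[NH2:2]`. Two bonds form, C8-C4 and C8-C1, one bond breaks, C4-C1, and the product is a cyclopropane amino acid.

The Wiberg bond orders (IAO basis, at B3LYP-D3(BJ)/def2-SVP) of the bonds that change, each at the reactant end of the path, at the transition state and at the product end: C8-C4 0.01, 0.16, 0.86; C8-C1 0.01, 0.60, 0.96; C4-C1 0.92, 0.75, 0.02; C8-N2 1.68, 1.54, 1.04.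

C8-C1 joins the anionic carbon at the end of the arm to the carbonyl carbon of the acid group, and C8-C4 joins that same carbon to the quaternary carbon with the two methyl groups, closing the three-membered ring of the product. In the optimised saddle point, at the transition state C8-C1, which forms, has gone through 62% of its change in bond order, the most among the bonds that form or break, and C8-C4, which forms, through 17%, the least. C8-C1 makes up 79% of the stretching of the three forming and breaking bonds in the transition state's imaginary mode (303i cm-1): the largest share.

Atom by atom, the IAO charge, at B3LYP-D3(BJ)/def2-SVP, in e at the reactant end of the path, the transition state, the product end: N2 -0.32, -0.34, -0.53; C8 -0.15, 0.08, 0.06; C4 0.02, 0.04, 0.03; C1 0.53, 0.45, 0.52.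

C8 is the carbon drawn with the negative formal charge, sitting between the methylene group and the nitrogen N2. By the computed charges, the largest shift toward positive charge among the labelled atoms on the way to the transition state is C8's: 0.23 e. Of the whole shift in charge on the labelled atoms about half lies before the transition state. The Wiberg orders of an atom's own changing bonds, summed at the reactant end of the path, then at the transition state, then at the product end: C8 (C8-C4, C8-C1 and C8-N2): 1.70, 2.30, 2.86, with a value at the transition state that is neither its lowest nor its highest by as much as 0.10.

For the passage of the acid group from the quaternary carbon to the carbon next to nitrogen, the calculation gives a barrier in electronic energy above the minimum at the reactant end of the path at ωB97M-V/def2-TZVP//B3LYP-D3(BJ)/def2-SVP in the gas phase that comes to 23.4 kcal/mol.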